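The two reactants are `[H]/[N:8]=[CH:5]/C(=O)O` and `N/[N:1]=[CH:4]/[NH2:2]`, and the product is `[H]/[N:2]=[CH:4]/[N:1](N)[CH:5](C(=O)O)[NH2:8]`. In the first, the imine carbon C5 carries a carboxylic acid group and is doubly bonded to N8, which bears one hydrogen. In the second, the central carbon C4 sits between two nitrogens. N1 is drawn doubly bonded to C4 and carries an amino group. N2 is an amino nitrogen, singly bonded to C4, and H2 is one of its hydrogens. As drawn, C5-N1 forms and N8-H2 forms, while N2-H2 breaks. N2-C4 rises to a double bond, C4-N1 drops to a single bond, and C5-N8 drops to a single bond. The atoms N2, H2, N8, C5, N1 and C4 make up a ring of six atoms at the transition state.

From these structures alone, a forecaster reasoned that the acid group on C5 should make that carbon a good target for attack by nitrogen. It reasoned that the same group would steady negative charge gathering on N8. The amino group on N1 was expected to sharpen the nucleophilic character of that nitrogen. The forecaster argued that the attack on carbon would build up basicity at N8, so that the carbon-nitrogen bond should change before the proton leaves N2. The proton was expected to move within the same event, so that the path would have a single stage and no intermediate. The saddle point should then lie near the middle of the path, in the forecaster's view. For a neutral cyclic addition without a medium, the forecaster guessed a barrier in the middle range.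

Some conventions are needed for what comes next: by bond order is meant the Wiberg bond order in the IAO basis, by charge the IAO charge. Likewise, energies are given in electronic energy at B3LYP-D3(BJ)/def2-SVP in the gas phase, unless something else is named, and a barrier is counted from the complex of the two partners.

Going from the reactant end, the place to look is the contact between C5 and N1 and the position of H2 between its two nitrogens. In the calculation, at 51% of the stretch of the path in which the bonds change the electronic energy at B3LYP-D3(BJ)/def2-SVP in the gas phase is 13.2 kcal/mol above the complex of the two partners, with N8-H2 at 1.67 Å (bond order 0.17), C5-N1 at 1.89 Å (0.39), N2-H2 at 1.06 Å (0.73). The top of the profile comes next, and the transition state comes at 62% of the stretch of the path in which the bonds change. The climb amounts to a barrier in electronic energy above the complex of the two partners at B3LYP-D3(BJ)/def2-SVP in the gas phase that comes to 15.0 kcal/mol. A single-point treatment on the same geometry yields a barrier in electronic energy above the complex of the two partners at ωB97M-V/def2-TZVP//B3LYP-D3(BJ)/def2-SVP in the gas phase that comes to 17.3 kcal/mol. On the height of the climb, the blind forecast of 22.0 kcal/mol for the barrier in electronic energy above the complex of the two partners at B3LYP-D3(BJ)/def2-SVP in the gas phase was 7.0 kcal/mol too high.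

The blind forecast that the transition state would be central holds: judged by how far the bond changes have come, the transition state is central.

Beyond the saddle point the atom to watch is H2 again, along with the new link at C5. There, at 76% of the stretch of the path in which the bonds change the electronic energy at B3LYP-D3(BJ)/def2-SVP in the gas phase is 1.7 kcal/mol above the complex of the two partners, with N8-H2 at 1.04 Å (bond order 0.73), C5-N1 at 1.70 Å (0.74), N2-H2 at 1.60 Å (0.17). For the two bonds to H2 the computed path is explicit: along the path N2-H2 and N8-H2 change together. Concerning the profile as a whole, the blind forecast that the path would run in one stage holds: the path has a single stage. Turning to the sequence of heavy-atom bond and proton release: the forecast that C5-N1 would change before N2-H2 along the path has the numbers leaning its way before the saddle point, where they put C5-N1 ahead, though N2-H2 has caught up beyond it, and the lead is not wide enough on every measure for a firm call.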